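In `C[c:11]1[n:3][n:1][cH:4][n:9][n:10]1` a methyl group sits on C11, while C4 carries only a hydrogen, and four ring nitrogens flank these two carbons. In `C1CC1[CH:5]=[CH2:7]` a cyclopropyl group sits on C5, and C7 is the methylene end of the alkene.

What do these two molecules make? The step as drawn is `C[c:11]1[n:3][n:1][cH:4][n:9][n:10]1.C1CC1[CH:5]=[CH2:7]>>C[C@@:11]12[N:3]=[N:1][C@@H:4]([N:9]=[N:10]1)[CH2:7][C@H:5]2C1CC1`. As drawn, from left to right, this step is a Diels-Alder reaction of an azine with an alkene. C11-C5 and C4-C7 are the two new bonds. In the product, N3-N1 and N10-N9 are drawn as double bonds, and C5-C7 is drawn as a single bond.

How hard should this be? From these structures the forecaster reasoned that the four ring nitrogens would make the ring a good acceptor. It expected the hydrogen-bearing C4 to keep the ring fairly reactive. The forecaster thought the cyclopropyl group a mild donor that would assist the interaction. It judged that bonding C11 to the substituted C5 would cost a little in the transition state. The barrier should then resemble that of a lightly substituted terminal alkene meeting such a ring, slightly raised by that pairing.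

And the overall energy? The forecaster reasoned that two new carbon-carbon sigma bonds would outweigh the lost alkene pi bond and a weak ring stabilisation. It expected some penalty from the bicyclic frame. The step should then be clearly downhill.

How high is the saddle point? Unless something else is named, an energy here is an electronic energy at ωB97M-V/def2-TZVP on geometries from B3LYP-D3(BJ)/def2-SVP in the gas phase, and a barrier is counted from the separated molecules. For this saddle point the calculation finds a barrier in electronic energy above the separated molecules at ωB97M-V/def2-TZVP//B3LYP-D3(BJ)/def2-SVP in the gas phase that comes to 14.2 kcal/mol. The blind forecast of 17.0 kcal/mol for the barrier in electronic energy above the separated molecules at ωB97M-V/def2-TZVP//B3LYP-D3(BJ)/def2-SVP in the gas phase was 2.8 kcal/mol too high.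

From where is that climb counted? The same saddle point also has a barrier in electronic energy above the complex of the two partners at ωB97M-V/def2-TZVP//B3LYP-D3(BJ)/def2-SVP in the gas phase that comes to 18.9 kcal/mol. The distance between the two zeros can be read at the level of the geometries too. Counted from the complex of the two partners the barrier in electronic energy at B3LYP-D3(BJ)/def2-SVP in the gas phase is 6.5 kcal/mol higher than counted from the separated molecules. The depth of the complex is no sharp number here: in a double-zeta basis close partners borrow each other's basis functions, and that lowers both the complex and the transition state by a few kcal/mol against the separated molecules.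

What do other levels make of the same geometries? The barrier in electronic energy above the separated molecules in the gas phase, always with the saddle point and the minima on both sides as optimised at B3LYP-D3(BJ)/def2-SVP, comes to 10.0 kcal/mol at B3LYP-D3(BJ)/def2-SVP, 9.7 kcal/mol at M06-2X/6-31G(d), 13.5 kcal/mol at M06-2X/def2-TZVP, 13.2 kcal/mol at ωB97X-D/6-311+G(d,p) and 14.2 kcal/mol at ωB97M-V/def2-TZVP. With the geometry's own level as the reference, in electronic energy in the gas phase, the change from B3LYP-D3(BJ)/def2-SVP to M06-2X/6-31G(d)//B3LYP-D3(BJ)/def2-SVP moves the barrier, counted from the separated molecules, by 0.2 kcal/mol, which counts as about the same. A second comparison uses that reference again: in electronic energy in the gas phase, the change from B3LYP-D3(BJ)/def2-SVP to M06-2X/def2-TZVP//B3LYP-D3(BJ)/def2-SVP raises the barrier, counted from the separated molecules, by 3.5 kcal/mol. A third one closes the series: in electronic energy in the gas phase, the change from B3LYP-D3(BJ)/def2-SVP to ωB97X-D/6-311+G(d,p)//B3LYP-D3(BJ)/def2-SVP raises the barrier, counted from the separated molecules, by 3.2 kcal/mol.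

Where does the step lead? The path ends with a reaction energy in electronic energy between the minima at the two ends of the path at ωB97M-V/def2-TZVP//B3LYP-D3(BJ)/def2-SVP in the gas phase that comes to -21.1 kcal/mol. The geometry's own level gives a reaction energy in electronic energy between the minima at the two ends of the path at B3LYP-D3(BJ)/def2-SVP in the gas phase that comes to -15.7 kcal/mol. The two sides also show a reaction energy in electronic energy between the separate, relaxed molecules of the two sides at ωB97M-V/def2-TZVP//B3LYP-D3(BJ)/def2-SVP in the gas phase that comes to -25.9 kcal/mol. The blind forecast of -27.0 kcal/mol for the reaction energy in electronic energy between the separate, relaxed molecules of the two sides at ωB97M-V/def2-TZVP//B3LYP-D3(BJ)/def2-SVP in the gas phase was 1.1 kcal/mol too low, which counts as a hit.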